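`C[N:5]([CH3:8])[CH2:9][C:1](N)=O`

The ring where the bonds change has five reacting atoms at the saddle point, C1, H8, C8, N5 and C9, and the step as drawn is `C[N:5]([CH3:8])[CH2:9][C:1](N)=O>>C[N+:5](=[CH2:8])[CH2-:9].N[CH:1]=O`. Sorted by what happens to the bonds, this step stands with steps that start from one molecule, from two public data sets, recomputed at one level, in which likewise a carbon-hydrogen bond forms, a carbon-carbon bond breaks, a carbon-hydrogen bond breaks and a carbon-nitrogen single bond becomes a double bond. For the class it counts which bonds change and which of them share an atom, nothing else in the molecule; no member has more than 10 non-hydrogen atoms. The reactant is a single molecule, a tertiary amine joined to a primary amide. N5 bears three carbons: an unlabelled methyl group, the methyl carbon C8 and the methylene carbon C9. C9 is bonded to the carbonyl carbon C1, which also bears the oxygen and the amino group. H8 is one of the three hydrogens on C8. Two bonds break, C9-C1 and C8-H8. One bond forms, C1-H8, between the carbonyl carbon and that hydrogen. C8-N5 rises to a double bond. Two molecules come out of the step. One is formamide, where C1 now bears the former H8 in place of C9. The other is a neutral molecule with a formal positive charge on N5 and a formal negative charge on C9. In it, C8 is a methylene end with two hydrogens, and C9 also bears two hydrogens. The two barriers are taken from the minimum at the reactant end of the path; one level serves throughout, B3LYP-D3(BJ)/def2-SVP in the gas phase, for geometries and harmonic frequencies too; in this class one molecule passes through the saddle point. Vibrations keep half a quantum each even at absolute zero: the zero-point energy; its change on the way to the saddle point goes into the barrier. The electronic barrier of this step, 66.2 kcal/mol, becomes 62.9 kcal/mol with zero-point energy: the correction amounts to -3.3 kcal/mol. 69 steps of the class are counted: their median correction is -5.8 kcal/mol, and four of five run from -6.5 kcal/mol to -4.4 kcal/mol; this step's correction lies over that range. An estimate for a further step of the class: its electronic barrier with 5.8 kcal/mol taken off, give or take 1.4 kcal/mol; at least four counted steps in five bear that out. Here: 60.4 kcal/mol with the median correction, 62.9 kcal/mol by the calculation: 2.5 kcal/mol apart, outside the margin.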